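The ring to keep in view is the one the four reacting atoms make at the saddle point of `C[C:4](=O)[OH:3].C=[C:9]=[C:6](C)C>>C=[C:9]([OH:3])[C:6](C)(C)[C:4](C)=O`: C4, O3, C9 and C6. This step is classed by the bonds that change in it: a carbon-carbon bond forms, a carbon-oxygen bond forms, a carbon-oxygen bond breaks and a carbon-carbon double bond becomes a single bond; the other members are steps that start from two molecules, taken from a public data set and computed anew, that share this pattern. Membership goes by the changing bonds and by which of them share an atom, not by what else the molecules bear; the largest member has 10 non-hydrogen atoms.

Now the partners, atom by atom. Acetic acid, `C[C:4](=O)[OH:3]`, has its carboxyl carbon at C4, and that carbon bears a methyl group, a doubly bonded oxygen and the hydroxyl oxygen O3. The other partner, `C=[C:9]=[C:6](C)C`, is an allene with two methyl groups at one end. C9 is its central carbon, with a double bond to a methylene end on one side and a double bond to C6 on the other. C6 bears the two methyl groups and carries no hydrogen.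

Note the four changes. C4-O3 breaks, which takes the hydroxyl group off the carboxyl carbon. O3-C9 forms, which puts that hydroxyl group on the central allene carbon. C4-C6 forms, which joins the acid's carbon skeleton to the dimethyl end of the allene. C6-C9 drops to a single bond.

The product, `C=[C:9]([OH:3])[C:6](C)(C)[C:4](C)=O`, is new in its bonds C4-C6 and O3-C9. C4 is now a ketone carbon, C6 is a quaternary carbon bearing two methyl groups, C4 and C9, and C9 is an enol carbon bearing O3 and the methylene end.

B3LYP-D3(BJ)/def2-SVP for energies, geometries and harmonic frequencies alike, ideal gases at 298.15 K and 1 atm each; in this class two molecules meet at the saddle point, and barriers count from the separated molecules. Three terms lead from the electronic barrier to the free energy of activation: zero-point energy, thermal enthalpy, and minus the temperature times the entropy, each as a change. This step has an electronic barrier of 52.8 kcal/mol; in free energy it stands at 66.0 kcal/mol: a correction of +13.2 kcal/mol. Taken alone the entropy term amounts to +13.8 kcal/mol; joining two freely moving molecules into one unit at the saddle point trades translation and rotation for vibration. +12.6 kcal/mol is the median correction over 170 of the class's steps, and +9.8 kcal/mol to +14.2 kcal/mol holds four in five of them; the step told here lies inside that range. With 12.6 kcal/mol added, the electronic barrier met the barrier in free energy within 2.8 kcal/mol in at least four of five counted steps; the same serves for a further step of the class. Tried on this step: 52.8 kcal/mol and 12.6 kcal/mol add up to 65.4 kcal/mol; the calculation gives 66.0 kcal/mol: 0.6 kcal/mol off, inside the margin.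

How often such an estimate holds was counted on some computed cases of the class; for further cases it may hold less often.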